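Which groups sit on or next to the reacting atoms? The step as drawn is `C[C:7](O)([NH:9]O)[CH2:8][OH:3]>>C[C:7](O)([OH:3])[CH2:8][NH:9]O`. The bonds that change in this step: a carbon-nitrogen bond forms, a carbon-oxygen bond forms, a carbon-nitrogen bond breaks and a carbon-oxygen bond breaks; the members of its class, steps that start from one molecule, drawn from two public data sets and recomputed here, share this pattern. Of a structure only the changing bonds, and which of them have an atom in common, decide on membership; 10 non-hydrogen atoms is the largest member's size.

What is the reactant? It is an open chain of three carbons with no charge and no ring as drawn. C7, the middle carbon, bears a methyl group, a hydroxyl group and the nitrogen N9, and it is bonded to the methylene carbon C8. N9 carries one hydrogen and a hydroxyl group of its own: the substituent on C7 is a hydroxyamino group. C8 carries two hydrogens and the hydroxyl oxygen O3, which carries one hydrogen. Of the four reacting atoms, C7 alone bears no hydrogen.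

Which bonds change? In the same step, C7-N9 breaks and C8-O3 breaks, while C8-N9 forms and C7-O3 forms. N9 and O3 exchange their carbons. At the saddle point, C7, C8, N9 and O3 form a ring of four atoms.

What is new in the product? This isomer of the reactant has two hydroxyl groups on C7, one of them through the new bond to O3, and the hydroxyamino group on C8 through the new bond to N9.

Electronic energies in the gas phase, barriers from the minimum at the reactant end of the path; both levels on geometries from B3LYP-D3(BJ)/def2-SVP. -4.0 kcal/mol: by so much this step's barrier moves from M06-2X/def2-TZVP, 96.7 kcal/mol, to ωB97M-V/def2-TZVP, 92.7 kcal/mol. Among the 107 steps of its class computed alike the median move is -2.1 kcal/mol; between -3.6 kcal/mol and -0.8 kcal/mol lie eight of ten: this step lies under the lower end of that span. With the median of the class added, the barrier at M06-2X/def2-TZVP met the one at ωB97M-V/def2-TZVP within 1.5 kcal/mol in eight of ten or more of the counted steps; the same sum and allowance serve for a next step computed alike. For this step the sum of 96.7 kcal/mol and the median is 94.6 kcal/mol; the barrier at ωB97M-V/def2-TZVP is 92.7 kcal/mol, 1.9 kcal/mol away, outside the allowance; without the median the distance is 4.0 kcal/mol. This step belongs to the 107 steps counted.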